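Student: What goes on in this reaction, and how far does its barrier differ from one calculation to the next?

Tutor: Let us take it slowly, and begin with the drawing alone: `C/[CH:6]=[CH:2]/[CH2:1][SiH2:3]c1ccc([N+](=O)[O-])cc1>>C[C@H:6]([CH:2]=[CH2:1])[SiH2:3]c1ccc([N+](=O)[O-])cc1`. On the left, Si3 carries two hydrogens and a benzene ring, and that ring bears a nitro group para to silicon. The fourth bond of Si3 goes to C1, a methylene carbon. C1 is joined to C2, and C2 is joined by a double bond, drawn trans, to C6, which carries a methyl group. So silicon sits on an allyl unit, with C1 at one end and C6 at the other, and C2 stands between the two ends with its one hydrogen.

On the right, the same atoms are joined differently. Si3 now sits on C6, and C6 carries the methyl group, one hydrogen, Si3 and C2. C2 is joined by a double bond to C1, which has become a methylene end.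

Now compare the two sides atom by atom. No hydrogen has changed places, and the aryl group with its nitro group is identical on both sides, so the whole change lies in the three-carbon chain and its link to silicon. Counted by kind, each side holds one silicon-carbon link to the chain and one carbon-carbon double bond. Silicon has left one end of the allyl unit for the other, and the double bond has shifted along the chain the opposite way. C6 now bears four different groups, so the product has a stereocentre there, drawn with one configuration, and the reactant has no such centre. That is everything the drawing can tell us.

Each number in a solvent rests on single points at the gas-phase geometries, in electronic energy at B3LYP-D3(BJ)/def2-SVP, and is set against the gas phase; the barrier is counted from the minimum at the reactant end of the path; up to 0.5 kcal/mol counts as about the same. For the passage of Si3 from C1 to C6, the calculation finds a barrier of 48.1 kcal/mol in the gas phase. In acetonitrile the conductor-like model lowers the barrier by 0.4 kcal/mol and SMD lowers it by 0.2 kcal/mol: both count as about the same as in the gas phase. In toluene the conductor-like model lowers the barrier by 0.2 kcal/mol and SMD raises it by 0.1 kcal/mol: both count as about the same as in the gas phase. Between the two solvents in the conductor-like model the barrier differs by 0.2 kcal/mol, which counts as about the same. The charges are IAO charges. The labelled atoms are, as drawn, Si3, C1, C2 and C6: at them the Si3-C1 bond breaks, the Si3-C6 bond forms, C1-C2 rises to a double bond and C2-C6 drops to a single bond. The labelled atoms bear 0.15 e more charge, whatever its sign, at the transition state than at the reactant end of the path. Of every 100 steps computed alike whose labelled atoms bear over 0.10 e more charge, signs aside, at the transition state, acetonitrile in the conductor-like model lowers the barrier in 62, leaves it about the same in 21 and raises it in 17: this step is one of the 21 with about the same barrier; in SMD acetonitrile leaves this step's barrier about the same.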